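Take a moment with the step as drawn, labels and all: `CCOC[CH2:9][C:3](=O)[CH:1]=[N+:7]=[N-:6]>>CCOC[CH2:9][CH:1]=[C:3]=O.[N:7]#[N:6]`. On seeing these structures, the forecaster thought that the diazo group on C1 would depart as dinitrogen while C9 would migrate from C3 to C1. It reasoned that the departing nitrogen and the migrating carbon would be coupled, with C9 lending electron density to C1 as the nitrogen left.

As drawn, from left to right, this step is a Wolff rearrangement.

Now read the drawing with me. C3 is the carbonyl carbon, and it carries two carbon neighbours: C1, which bears the diazo group, and C9, a methylene carbon at the start of a chain that holds an ether oxygen. On the right of the arrow, C9 is joined to C1, C1 and C3 are doubly bonded, and N7 and N6 have left as a molecule of dinitrogen. Reading left to right, C1-N7 breaks, C9-C3 breaks and C9-C1 forms.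

How high should the climb be? The forecaster reasoned that the diazo carbon would be stabilised by conjugation with the carbonyl. It expected a barrier on the order of those for thermal dinitrogen loss from such stabilised diazo compounds. And the migrating group? The forecaster judged that a primary alkyl carbon would migrate adequately, and it thought the ether oxygen too remote to speed or slow the shift much. The forecaster mistakenly thought that the carbonyl oxygen should help by accepting electron density at C3 as C9 left it; in fact C9 leaves with its bonding pair, so the oxygen helps by donating electron density to C3.

What about the shape of the saddle point? The forecaster pictured C1-N7 as clearly stretched, with the nitrogen fragment close to a free molecule. It expected C9-C1 to be still long, partway toward a full single bond. The forecaster concluded that both motions would be partly developed and that the transition state would be central.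

Now you can hold all this against the calculation. The level is ωB97M-V/def2-TZVP//B3LYP-D3(BJ)/def2-SVP in the gas phase and the energies are given in electronic energy, unless something else is named; a barrier is counted from the minimum at the reactant end of the path. How high is the climb? The calculation gives a 33.0 kcal/mol barrier in electronic energy above the minimum at the reactant end of the path at ωB97M-V/def2-TZVP//B3LYP-D3(BJ)/def2-SVP in the gas phase. The blind forecast of 27.0 kcal/mol for the barrier in electronic energy above the minimum at the reactant end of the path at ωB97M-V/def2-TZVP//B3LYP-D3(BJ)/def2-SVP in the gas phase was 6.0 kcal/mol too low. And over the whole step? You get a reaction energy in electronic energy between the minima at the two ends of the path at ωB97M-V/def2-TZVP//B3LYP-D3(BJ)/def2-SVP in the gas phase that comes to -34.1 kcal/mol. How many stages does the path have? The path has a single stage.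

Turn now to the geometry, and begin with the nitrogen end. The optimised structure has C1-N7 at 1.31 Å at the reactant end of the path, and then C1-N7 at 2.20 Å at the transition state. The forecast of 1.95 Å for C1-N7 was 0.25 Å too short. The migrating carbon comes next. The bond between C9 and C1 arrives at C9-C1 at 1.51 Å at the product end of the path, and on the way the calculation has C9-C1 at 2.23 Å at the transition state. The forecast of 2.15 Å for C9-C1 was 0.08 Å too short, which counts as a hit. What of the bond that C9 must give up? On the computed path it goes from C9-C3 at 1.53 Å at the reactant end of the path to C9-C3 at 1.59 Å at the transition state.

Two further measures help here. The charges are IAO charges and the bond orders are of Wiberg's kind, in the IAO basis, at B3LYP-D3(BJ)/def2-SVP. Take the nitrogen that leaves C1: the calculation places 0.26 e on N7 at the reactant end of the path, then 0.05 e on N7 at the transition state. At the carbon that receives C9 you find -0.29 e on C1 at the reactant end of the path, then -0.22 e on C1 at the transition state.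

How far has each bond come? C1-N7 stands at 85% of its change in bond order. For the migrating carbon, C9-C1 stands at 17% of its change in bond order, and C9-C3 stands at 17% of its change in bond order. The bond orders behind these figures are a bond order of 0.21 for C1-N7, a bond order of 0.17 for C9-C1 and a bond order of 0.80 for C9-C3. And the two remaining bonds? The calculation has a bond order of 1.36 for C3-C1 and a bond order of 2.96 for N7-N6. As to sequence, along the path C1-N7 changes before C9-C1, and along the path C1-N7 changes before C9-C3. The three forming and breaking bonds have made 40% of their change in bond order on average at the transition state. And the look of the saddle point as a whole? The blind forecast that the transition state would be central does not hold: this is an early transition state.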